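The first thought on seeing `Cl[C:2]1=[C:5](c2ccccc2)[O:1][C:9](=[O:7])[C:4]1=[O:8]>>[O+:7]#[C-:9].Cl[C:2]([C:5](c1ccccc1)=[O:1])=[C:4]=[O:8]` goes to the five-membered ring, which holds O1, C9, C4, C2 and C5, with chlorine on C2 and the phenyl group on C5. C9 carries the exocyclic oxygen O7 and is bonded to two ring neighbours, O1 and C4, and C4 carries O8. As drawn, from left to right, this step is a loss of carbon monoxide from a furan-2,3-dione to an alpha-oxoketene. The drawn products show that O1-C9 and C9-C4 break, that C9 leaves with O7, and that O1 remains on C5 while O8 remains on C4.

The forecaster reasoned that the barrier should be thermally accessible because the departing fragment was an exceptionally stable small molecule and the product a conjugated ketene. The phenyl group on C5 should help by conjugating with the carbonyl developing there, and the chlorine on C2 should help by stabilizing the ketene terminus, though this second premise was probably mistaken, since chlorine generally destabilizes a ketene. For the two ring bonds the forecaster expected unequal stretching at the saddle point. The forecaster reasoned that O1-C9 was the more polar bond. Its cleavage should let O1 relax toward a strong carbonyl with C5 and conjugate with the phenyl ring, while C9 should begin to take on the character of carbon monoxide. O1-C9 was therefore expected to be the more stretched of the two. The forecaster pictured C9-C4 as a bond between two carbonyl carbons that should stretch less. Both bonds should be elongated at that point yet short of complete cleavage, and the ketene cumulene should be only partly formed. The forecaster concluded that the transition state should be central, neither clearly like the reactant nor clearly like the product.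

The energies come next: what follows is electronic energy at ωB97M-V/def2-TZVP on geometries from B3LYP-D3(BJ)/def2-SVP in the gas phase wherever nothing else is named, with each barrier counted from the minimum at the reactant end of the path. On the geometries optimised at B3LYP-D3(BJ)/def2-SVP, the saddle point's and those of the minima on both sides, the barrier in electronic energy above the minimum at the reactant end of the path in the gas phase comes to 35.5 kcal/mol at B3LYP-D3(BJ)/def2-SVP, 34.9 kcal/mol at B3LYP/6-31G(d), 34.9 kcal/mol at M06-2X/def2-TZVP, 39.4 kcal/mol at ωB97X-D/def2-SVP and 33.2 kcal/mol at ωB97M-V/def2-TZVP. The blind forecast of 27.0 kcal/mol for the barrier in electronic energy above the minimum at the reactant end of the path at ωB97M-V/def2-TZVP//B3LYP-D3(BJ)/def2-SVP in the gas phase was 6.2 kcal/mol too low. Across the whole step the calculation assigns an 18.6 kcal/mol reaction energy in electronic energy between the minima at the two ends of the path at ωB97M-V/def2-TZVP//B3LYP-D3(BJ)/def2-SVP in the gas phase.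

Geometry comes next, starting with the carbon-oxygen ring bond. The optimised structures have an O1-C9 distance of 1.38 Å at the reactant end of the path and an O1-C9 distance of 2.16 Å at the transition state. The forecast of 1.95 Å for O1-C9 was 0.21 Å too short. The carbon-carbon ring bond runs from a C9-C4 distance of 1.55 Å at the reactant end of the path to a C9-C4 distance of 2.15 Å at the transition state. The forecast of 1.85 Å for C9-C4 was 0.30 Å too short.

For the electronic picture of the same saddle point, the bond orders are of Wiberg's kind, in the IAO basis and the charges are IAO charges, at B3LYP-D3(BJ)/def2-SVP. The three atoms of the breaking bonds can be read in pairs of charges. The path connects C9 with a charge of 0.47 e at the reactant end of the path with C9 with a charge of 0.26 e at the transition state. A second pair is O1 with a charge of -0.31 e at the reactant end of the path and O1 with a charge of -0.41 e at the transition state. The third pair is C4 with a charge of 0.29 e at the reactant end of the path and C4 with a charge of 0.43 e at the transition state. Among the bonds of the ring that stay in the ketene, the saddle point shows O1-C5 with a bond order of 1.62, C4-C2 with a bond order of 1.44 and C2-C5 with a bond order of 1.14. The two carbon-oxygen bonds outside the ring appear as C9-O7 with a bond order of 2.43 and C4-O8 with a bond order of 1.99. For the two breaking bonds, the bond order of O1-C9 at the transition state, 0.19, is smaller than that of C9-C4, 0.30. O1-C9 has made 82% of its change in bond order at the transition state, and C9-C4 has made 66% of its change in bond order. Along the path C9-C4 lags behind O1-C9, with a synchronicity of 0.90 at the transition state. The path has a single stage. On average the two breaking bonds stand at 74% of their change in bond order at the transition state. The blind forecast that the transition state would be central does not hold: the saddle point is late.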